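`C[C:1]1=[CH:5]CC[CH:4]=[CH:3]1.[CH2:8]=[O:6]`

I start with the bonds. C4-C8 forms. C5-O6 forms. That ties the two ends of the carbonyl partner `[CH2:8]=[O:6]` to the two ends of the diene unit in `CC1=CCCC=C1`.

Now the bonds inside the diene. I read the labelled drawing `C[C:1]1=[CH:5]CC[CH:4]=[CH:3]1`. C5 is double-bonded to C1, and C1 carries the methyl group. C1 is joined to C3 by a single bond. C3 is double-bonded to C4. In the product `C[C:1]1=[CH:3][C@@H:4]2CC[C@H:5]1[O:6][CH2:8]2` this is changed. C1-C5 drops to a single bond. C4-C3 drops to a single bond. C3-C1 rises to a double bond. C8-O6 drops to a single bond. The whole step, with labels, is `C[C:1]1=[CH:5]CC[CH:4]=[CH:3]1.[CH2:8]=[O:6]>>C[C:1]1=[CH:3][C@@H:4]2CC[C@H:5]1[O:6][CH2:8]2`.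

C4 and C5 already sit in one six-membered ring, linked by two methylene groups. The new O6 and C8 bridge them, so the product is bicyclic.

The geometries of the saddle point and of the minima on both sides were found at B3LYP-D3(BJ)/def2-SVP. The other levels are single points on those geometries.

What is open? How high is the barrier at the geometry's own level? What does each other level do to it? Which way, and by how much?

I need a convention before any energy: energies are given in electronic energy at B3LYP-D3(BJ)/def2-SVP in the gas phase, unless something else is named, and a barrier is counted from the separated molecules.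

I take the shifts before the barriers, one level at a time. Going from B3LYP-D3(BJ)/def2-SVP to B3LYP/6-31G(d)//B3LYP-D3(BJ)/def2-SVP, in electronic energy in the gas phase, raises the barrier, counted from the separated molecules, by 5.5 kcal/mol. I go on to the second of the other levels. Going from B3LYP-D3(BJ)/def2-SVP to B3LYP-D3(BJ)/def2-TZVP//B3LYP-D3(BJ)/def2-SVP, in electronic energy in the gas phase, raises the barrier, counted from the separated molecules, by 3.4 kcal/mol. Then the third. Going from B3LYP-D3(BJ)/def2-SVP to M06-2X/def2-TZVP//B3LYP-D3(BJ)/def2-SVP, in electronic energy in the gas phase, raises the barrier, counted from the separated molecules, by 5.8 kcal/mol. And the fourth. Going from B3LYP-D3(BJ)/def2-SVP to ωB97X-D/def2-TZVP//B3LYP-D3(BJ)/def2-SVP, in electronic energy in the gas phase, raises the barrier, counted from the separated molecules, by 7.2 kcal/mol.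

Now the barriers themselves, in that same sequence of levels. Here, keeping the structures of the saddle point and of the minima on both sides as B3LYP-D3(BJ)/def2-SVP gave them, the barrier in electronic energy above the separated molecules in the gas phase is 15.8 kcal/mol at B3LYP-D3(BJ)/def2-SVP, 21.3 kcal/mol at B3LYP/6-31G(d), 19.2 kcal/mol at B3LYP-D3(BJ)/def2-TZVP, 21.6 kcal/mol at M06-2X/def2-TZVP and 23.0 kcal/mol at ωB97X-D/def2-TZVP.

What does the step release? To begin, I find a reaction energy in electronic energy between the separate, relaxed molecules of the two sides at B3LYP-D3(BJ)/def2-SVP in the gas phase that comes to -24.1 kcal/mol. Next comes a reaction energy in electronic energy between the separate, relaxed molecules of the two sides at B3LYP/6-31G(d)//B3LYP-D3(BJ)/def2-SVP in the gas phase that comes to -19.0 kcal/mol. Then there is a reaction energy in electronic energy between the separate, relaxed molecules of the two sides at B3LYP-D3(BJ)/def2-TZVP//B3LYP-D3(BJ)/def2-SVP in the gas phase that comes to -17.8 kcal/mol. After that stands a reaction energy in electronic energy between the separate, relaxed molecules of the two sides at M06-2X/def2-TZVP//B3LYP-D3(BJ)/def2-SVP in the gas phase that comes to -25.0 kcal/mol. The calculation also yields a reaction energy in electronic energy between the separate, relaxed molecules of the two sides at ωB97X-D/def2-TZVP//B3LYP-D3(BJ)/def2-SVP in the gas phase that comes to -23.2 kcal/mol.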